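`C1CC1[C:3]([CH:2]=[CH2:6])=[CH2:4].N#C[C:7](C#N)=[CH2:5]`

The ring I start from has six atoms at the saddle point, C2, C3, C4, C7, C5 and C6, and it belongs to this step: `C1CC1[C:3]([CH:2]=[CH2:6])=[CH2:4].N#C[C:7](C#N)=[CH2:5]>>N#C[C:7]1(C#N)[CH2:4][C:3](C2CC2)=[CH:2][CH2:6][CH2:5]1`. As drawn, from left to right, this step is a Diels-Alder reaction.

I read the left side. C3 carries the cyclopropyl group and is double-bonded to C4. C2 is double-bonded to C6. C2 and C3 are joined by a single bond. In the second molecule, C7 carries two cyano groups and is double-bonded to C5. Now the right side. C6-C5 is a new bond, and C4-C7 is a new bond. So two bonds form. C2-C3 rises to a double bond. C3-C4, C6-C2 and C5-C7 each drop to a single bond. The cyano groups stay on C7, and the cyclopropyl group stays on C3.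

Now the structures behind the numbers. The saddle point and the minima on both sides were optimised at B3LYP-D3(BJ)/def2-SVP. That is the geometry's own level. Every other level I use is a single point on those structures. Three questions are open. How high is the barrier at the geometry's own level? What happens to that barrier at the other levels? What does the reaction energy come to at each of them?

I fix the convention now: unless something else is named, an energy here is an electronic energy at B3LYP-D3(BJ)/def2-SVP in the gas phase and a barrier is counted from the separated molecules.

I take the shifts next, one level at a time. Going from B3LYP-D3(BJ)/def2-SVP to PBE0-D3(BJ)/def2-SVP//B3LYP-D3(BJ)/def2-SVP, in electronic energy in the gas phase, lowers the barrier, counted from the separated molecules, by 2.0 kcal/mol. I move on to the next level. Going from B3LYP-D3(BJ)/def2-SVP to ωB97X-D/6-311+G(d,p)//B3LYP-D3(BJ)/def2-SVP, in electronic energy in the gas phase, raises the barrier, counted from the separated molecules, by 5.6 kcal/mol. Now the barriers themselves, level by level. The barrier in electronic energy above the separated molecules in the gas phase, always with the saddle point and the minima on both sides as optimised at B3LYP-D3(BJ)/def2-SVP, comes to 5.6 kcal/mol at B3LYP-D3(BJ)/def2-SVP, 4.6 kcal/mol at B3LYP-D3(BJ)/6-31G(d), 3.6 kcal/mol at PBE0-D3(BJ)/def2-SVP and 11.2 kcal/mol at ωB97X-D/6-311+G(d,p).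

I still owe the reaction energies, and I keep the same order of levels. The step comes out with a -46.5 kcal/mol reaction energy at B3LYP-D3(BJ)/def2-SVP in the gas phase, in electronic energy, between the separate, relaxed molecules of the two sides. Next comes a -46.7 kcal/mol reaction energy at B3LYP-D3(BJ)/6-31G(d)//B3LYP-D3(BJ)/def2-SVP in the gas phase, in electronic energy, between the separate, relaxed molecules of the two sides. Then I have a -57.1 kcal/mol reaction energy at PBE0-D3(BJ)/def2-SVP//B3LYP-D3(BJ)/def2-SVP in the gas phase, in electronic energy, between the separate, relaxed molecules of the two sides. I close with a -50.0 kcal/mol reaction energy at ωB97X-D/6-311+G(d,p)//B3LYP-D3(BJ)/def2-SVP in the gas phase, in electronic energy, between the separate, relaxed molecules of the two sides.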